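In this case the forecaster could see the structures, the bonds that change, the level, the medium and what was asked; it could see no number of the calculation. The step as drawn is `[H]/N=[C:2](/C)[NH:4][C:9](C)(N(C)C)[CH3:6]>>C[C:2](=N)[CH3:6].[H]/[N:4]=[C:9](/C)N(C)C`. On the left, N4 joins two carbons. One is C2, which also carries a methyl group and a double bond to an imine nitrogen. The other is C9, which carries a dimethylamino group and two methyl groups, one of them labelled C6. On the right stand two separate molecules, `C[C:2]([CH3:6])=N` and `[H]/[N:4]=[C:9](/C)N(C)C`. Read off the drawings, C6-C2 forms, C9-C6 breaks and N4-C2 breaks, while C9-N4 rises to a double bond. The methyl carbon C6 thus passes from C9 to C2 as the molecule comes apart in two. At the transition state the reacting atoms C2, N4, C9 and C6 form a ring of four atoms. The drawings leave three questions open: how high the barrier stands, how long the changing bonds are at the saddle point, and how far each has come there.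

The forecaster reasoned that a methyl group could bridge two carbons only at considerable energy cost. It argued that the dimethylamino group on C9 should ease that cost by pushing electron density toward the forming carbon-nitrogen double bond. It reasoned that C9 would then release the methyl with partial carbanionic character. C2 was expected to be electrophilic enough to accept it. The forecaster concluded that the geometry of the four-center array would still exact its price in the barrier. The forecaster pictured C6 close to midway between C9 and C2, with C6-C2 a partial bond. It expected N4-C2 to be stretched but still present at that point. The forecaster concluded that the transition state would be central because both bond changes should stand near their midpoints.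

The energies come first. Unless something else is named, an energy here is an electronic energy at M06-2X/def2-TZVP on geometries from B3LYP-D3(BJ)/def2-SVP in the gas phase, and a barrier is counted from the minimum at the reactant end of the path. The step has a reaction energy of 3.2 kcal/mol in electronic energy between the minima at the two ends of the path at M06-2X/def2-TZVP//B3LYP-D3(BJ)/def2-SVP in the gas phase. For the climb, the calculation gives a barrier of 88.3 kcal/mol in electronic energy above the minimum at the reactant end of the path at M06-2X/def2-TZVP//B3LYP-D3(BJ)/def2-SVP in the gas phase. The blind forecast of 46.0 kcal/mol for the barrier in electronic energy above the minimum at the reactant end of the path at M06-2X/def2-TZVP//B3LYP-D3(BJ)/def2-SVP in the gas phase was 42.3 kcal/mol too low.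

The geometry comes next. Among the optimised structures, the path opens with a C9-C6 distance of 1.54 Å at the reactant end of the path and an N4-C2 distance of 1.39 Å. It closes with a C6-C2 distance of 1.51 Å at the product end of the path. Between these ends lies a C6-C2 distance of 2.06 Å at the transition state. The forecast of 2.15 Å for C6-C2 was 0.09 Å too long, which counts as a hit. The next distance is an N4-C2 distance of 1.52 Å. The forecast of 1.85 Å for N4-C2 was 0.33 Å too long. C9-C6 at the transition state, 2.53 Å, is longer than C6-C2, 2.06 Å. Against the forecaster's picture of C6 close to midway, it lies nearer to C2 than to C9.

How far each bond has come is a separate question, and here bond orders are Wiberg bond orders in the IAO basis and charges are IAO charges, at B3LYP-D3(BJ)/def2-SVP. The saddle point carries a C6-C2 bond order of 0.48 at the transition state, a C9-C6 bond order of 0.13 and an N4-C2 bond order of 0.85. Beside them stands a C9-N4 bond order of 1.22. C6-C2 has made 47% of its change in bond order, and N4-C2 has made 26% of its change in bond order. C9-C6 has made 87% of its change in bond order. Against the guess of bond changes near their midpoints, N4-C2 falls short of its midpoint and C9-C6 has gone past its own. Along the path C9-C6 changes before N4-C2. On average the three forming and breaking bonds stand at 54% of their change in bond order at the transition state. The blind forecast that the transition state would be central holds: the saddle point is central.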